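`C[C:9]#[N+:8][O-:4].COC[C:7](C)=[S:2]`

Start with the ring of five atoms in which the bonds change: O4, N8, C9, S2 and C7. Here is the step as drawn, with those labels on the atoms: `C[C:9]#[N+:8][O-:4].COC[C:7](C)=[S:2]>>COC[C@:7]1(C)[O:4][N:8]=[C:9](C)[S:2]1`. The step drawn here, read from left to right, is a 1,3-dipolar cycloaddition of a nitrile oxide to a thiocarbonyl group. Partner A is `C[C:9]#[N+:8][O-:4]`, which bears O4, N8 and C9, and partner B is `COC[C:7](C)=[S:2]`, which bears S2 and C7.

What has to happen, reading only the drawing? Two bonds form, C9-S2 and O4-C7, and these close the ring. S2-C7 drops to a single bond. C9-N8 is drawn triple on the left and double on the right. N8-O4 is drawn single on both sides, and the formal charges on N8 and O4 are gone in the product.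

Now, what sits on the reacting atoms? C9 bears a methyl group. C7 bears a methyl group and a methoxymethyl group, and in the product it holds both O4 and S2 in the ring. That leaves you with questions. How far has each new bond come at the saddle point? Which partner gives electrons to the other? What does it cost to bend each one into shape? How high is the climb, and where does the step end?

Go to the saddle point, which has a single imaginary frequency of 306i cm-1. How long are the new bonds there? The optimised structure has 2.49 Å for C9-S2 and 2.28 Å for O4-C7 at the transition state. And how far has each come? The bond orders are of Wiberg's kind, in the IAO basis and the charges are IAO charges, at B3LYP-D3(BJ)/def2-SVP. C9-S2 has made 24% of its change in bond order at the transition state, and O4-C7 has made 24% of its change in bond order. At the transition state, C9-S2 and O4-C7 are about equally far along. What about the bonds that the reactants bring along? Here you find a bond order of 2.19 for C9-N8 at the transition state, a bond order of 1.58 for S2-C7 and a bond order of 1.38 for N8-O4. Where does that put the saddle point between reactant and product? The transition state is early, and along the path the bonds change in one stage.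

Next, the electrons. Take each partner as a whole molecule and ask which way charge has moved. Partner A has given up 0.06 e of charge at the transition state, and partner B has taken up 0.06 e of charge at the transition state.

Energies come next: what follows is free energy (harmonic, 1 atm) at ωB97M-V/def2-TZVP on geometries from B3LYP-D3(BJ)/def2-SVP in the gas phase wherever nothing else is named, with each barrier counted from the separated molecules. Which pair of frontier orbitals lies closer, the one running from partner A to partner B or the reverse? The gap from the HOMO of partner B to the LUMO of partner A at B3LYP-D3(BJ)/def2-SVP, 6.7 eV, is larger than the gap from the HOMO of partner A to the LUMO of partner B at B3LYP-D3(BJ)/def2-SVP, 4.8 eV. Now the bending. What does each partner pay to reach its shape at the saddle point? The electronic distortion energy of partner A at B3LYP-D3(BJ)/def2-SVP in the gas phase, 12.5 kcal/mol, is larger than that of partner B, 3.8 kcal/mol. And what do the two bent partners gain from each other? Their contact comes to an electronic interaction energy of -16.9 kcal/mol between the two distorted partners at the transition state at B3LYP-D3(BJ)/def2-SVP in the gas phase.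

How high is the climb, then? The calculation gives a 15.4 kcal/mol barrier in free energy (harmonic, 1 atm) above the separated molecules at ωB97M-V/def2-TZVP//B3LYP-D3(BJ)/def2-SVP in the gas phase. And where does the step end? The path closes at the product, with a -32.0 kcal/mol reaction energy in free energy (harmonic, 1 atm) between the separate, relaxed molecules of the two sides at ωB97M-V/def2-TZVP//B3LYP-D3(BJ)/def2-SVP in the gas phase.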